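`COC(=O)[N:2]=[N+:6]=[N-:1].Fc1cc(F)cc([C:4]#[CH:9])c1`

On the azide, N2 carries the ester group, and N1 is the terminal nitrogen, joined to N6. On the alkyne, C4 carries the difluorophenyl ring and C9 carries a hydrogen. We write the whole step on the board: `COC(=O)[N:2]=[N+:6]=[N-:1].Fc1cc(F)cc([C:4]#[CH:9])c1>>COC(=O)[n:2]1[n:6][n:1][cH:9][c:4]1-c1cc(F)cc(F)c1`. The step drawn here, read from left to right, is a 1,3-dipolar cycloaddition of an azide to an alkyne. Two bonds form in it, N2-C4 and N1-C9. The product carries a five-membered ring of three nitrogens and two carbons, with the ester group and the difluorophenyl ring on neighbouring ring atoms.

What would these structures lead us to expect? The forecaster reasoned that the ester group would draw electron density out of the azide. It thought that the difluorophenyl ring would leave the alkyne a poor donor. Two electron-poor partners should give no strong acceleration. The forecaster argued that conjugation on both sides should ease a polarized transition state. Placing the ring beside N2 should add slightly to the barrier. The forecaster reasoned that the reaction energy would come from the triple bond and the azide turning into a stabilized ring. Two new sigma bonds would be paid for with pi bonding. Conjugation of the ester group and the aryl group with that ring should add to the gain.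

Before any number, we fix our convention: unless the sentence names something else, read every energy as electronic energy at ωB97M-V/def2-TZVP on geometries from B3LYP-D3(BJ)/def2-SVP in the gas phase and every barrier as measured from the separated molecules. The calculation arrives at a barrier that comes to 20.8 kcal/mol in electronic energy above the separated molecules at ωB97M-V/def2-TZVP//B3LYP-D3(BJ)/def2-SVP in the gas phase. The blind forecast of 23.0 kcal/mol for the barrier in electronic energy above the separated molecules at ωB97M-V/def2-TZVP//B3LYP-D3(BJ)/def2-SVP in the gas phase was 2.2 kcal/mol too high.

Now we walk through the kinds of energy. Zero-point energy is the vibrational energy that a molecule keeps even in its lowest state. With that term included we have a barrier that comes to 21.1 kcal/mol in electronic energy with zero-point energy above the separated molecules at ωB97M-V/def2-TZVP//B3LYP-D3(BJ)/def2-SVP in the gas phase. Enthalpy comes next, with a barrier that comes to 21.0 kcal/mol in enthalpy above the separated molecules at ωB97M-V/def2-TZVP//B3LYP-D3(BJ)/def2-SVP in the gas phase. In free energy, the harmonic treatment shows a barrier that comes to 32.1 kcal/mol in free energy (harmonic, 1 atm) above the separated molecules at ωB97M-V/def2-TZVP//B3LYP-D3(BJ)/def2-SVP in the gas phase. The low modes after Grimme give a barrier that comes to 34.2 kcal/mol in free energy (low modes after Grimme, 1 atm) above the separated molecules at ωB97M-V/def2-TZVP//B3LYP-D3(BJ)/def2-SVP in the gas phase. Then we change the standard state, and the harmonic treatment shows a barrier that comes to 30.2 kcal/mol in free energy (harmonic, 1 M) above the separated molecules at ωB97M-V/def2-TZVP//B3LYP-D3(BJ)/def2-SVP in the gas phase. With that same change, the low-mode treatment shows a barrier that comes to 32.3 kcal/mol in free energy (low modes after Grimme, 1 M) above the separated molecules at ωB97M-V/def2-TZVP//B3LYP-D3(BJ)/def2-SVP in the gas phase.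

So far our count starts at the separated molecules. The two partners also form a complex at the reactant end of the path, and that minimum is a second zero. From there we have a barrier that comes to 26.8 kcal/mol in electronic energy above the complex of the two partners at ωB97M-V/def2-TZVP//B3LYP-D3(BJ)/def2-SVP in the gas phase. Beside it stands a barrier that comes to 27.0 kcal/mol in free energy (low modes after Grimme, 1 atm) above the complex of the two partners at ωB97M-V/def2-TZVP//B3LYP-D3(BJ)/def2-SVP in the gas phase. Counted from the complex of the two partners the barrier in electronic energy at B3LYP-D3(BJ)/def2-SVP in the gas phase is 8.3 kcal/mol higher than counted from the separated molecules. The depth of the complex is no sharp number here: in a double-zeta basis close partners borrow each other's basis functions, and that lowers both the complex and the transition state by a few kcal/mol against the separated molecules.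

Now to where the step leads. The path closes with a reaction energy that comes to -55.9 kcal/mol in electronic energy between the minima at the two ends of the path at ωB97M-V/def2-TZVP//B3LYP-D3(BJ)/def2-SVP in the gas phase. We also note a reaction energy that comes to -54.5 kcal/mol in electronic energy between the minima at the two ends of the path at B3LYP-D3(BJ)/def2-SVP in the gas phase. The separate molecules give a reaction energy that comes to -63.0 kcal/mol in electronic energy between the separate, relaxed molecules of the two sides at ωB97M-V/def2-TZVP//B3LYP-D3(BJ)/def2-SVP in the gas phase. The blind forecast of -60.0 kcal/mol for the reaction energy in electronic energy between the separate, relaxed molecules of the two sides at ωB97M-V/def2-TZVP//B3LYP-D3(BJ)/def2-SVP in the gas phase was 3.0 kcal/mol too high.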